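Bonds to make and break in `C[C:8](/[CH:1]=[C:6](/c1ccc(C#N)cc1)[CH:7]=[CH2:5])=[C:4]=O>>C[C:8]1=[CH:1][C:6](c2ccc(C#N)cc2)=[CH:7][CH2:5][C:4]1=O`: C4-C5 has to be made, and no bond breaks outright. As drawn, from left to right, this step is a six-electron ring closure of a dienylketene to a cyclohexa-2,4-dienone.

Start with the open chain. C4 is the central ketene carbon, double-bonded to oxygen and to C8. C8 carries a methyl group and is single-bonded to C1. C1 bears one hydrogen and is double-bonded to C6. C6 carries a phenyl ring with a cyano group para to the attachment point and is single-bonded to C7. C7 bears one hydrogen and is double-bonded to C5, a terminal methylene carbon. The new bond joins the two ends of this six-carbon chain, so a six-membered ring closes in the product `C[C:8]1=[CH:1][C:6](c2ccc(C#N)cc2)=[CH:7][CH2:5][C:4]1=O`. C8-C1 rises to a double bond and C6-C7 rises to a double bond. C4-C8 drops to a single bond, C1-C6 drops to a single bond, and C7-C5 drops to a single bond. In the product C4 is a ketone carbon, bonded to its oxygen and to the ring neighbours C8 and C5. C5 is a ring methylene carbon with only hydrogens beyond its two ring bonds. The methyl group on C8 is the one substituent directly next to C4, and the phenyl ring on C6 stands two bonds from C5.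

Every barrier is taken from the minimum at the reactant end of the path; the structures are the gas-phase ones throughout, and a solvent model is laid on them in single-point calculations; barriers are told in electronic energy, at B3LYP-D3(BJ)/def2-SVP. In the gas phase this step's barrier is 6.4 kcal/mol; in a conductor-like polarizable continuum model of acetonitrile it is 5.9 kcal/mol, and the shift is -0.5 kcal/mol. Looking at all 67 counted steps of this class, the shifts centre on a median of -0.4 kcal/mol, with eight of ten inside -0.5 kcal/mol to -0.1 kcal/mol; this step is one of the counted; it lies at the lower edge of that span. Should a further step of the class come up, take 0.4 kcal/mol off its barrier in the gas phase to estimate the one in the conductor-like model of acetonitrile; that estimate has a margin of 0.3 kcal/mol, the farthest that the span runs from its median; such a margin leaves the continuum model's own error aside; more than half of the median shift is margin here (0.3 kcal/mol of 0.4 kcal/mol): the direction carries to a further step, the size much less so. Worked through for this step, 6.4 kcal/mol less 0.4 kcal/mol equals 6.0 kcal/mol; computed in the conductor-like model of acetonitrile, the barrier is 5.9 kcal/mol, so that 0.1 kcal/mol lies between the two, inside the margin; with nothing taken off the gap would be 0.5 kcal/mol.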